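`[c:10]1([Cl:5])[c:8](-[c:1]2[n:9](c(c([n:4]2)C(N(CC)CC)=O)C)-[c:3]2[cH:2]cc(Cl)cc2)[cH:7]cc(c1)Cl`

Around C8-C1, N9 bears an aryl ring, N4 is bare, C10 bears a chlorine and C7 bears a hydrogen. The moving part is the dichlorophenyl ring on C1, the carbon between the imidazole nitrogens, and we follow it about C8-C1. What happens here is the passage of two joined aromatic rings through one plane. Going through the plane brings C10 past N4 and C7 past N9. A second flat form, C10 beside N9, was left out. We write the origin of our numbers at the top of the board. Behind both energies and geometries stands a neural network potential named OrbMol v2.

The forecaster read this path as the easier of the flat forms, with chlorine Cl5 passing the bare N4 and the little H7 passing N9 and its aryl group. The flat form still looked strained to the forecaster, with lone-pair repulsion added to a steric squeeze at Cl5 and N4, though the splayed angles of the five-membered ring promised some relief. H7 was thought to run into the ipso carbon C3, while the chlorophenyl ring stayed almost perpendicular to the imidazole and offered its face, and C8-C1 and the exterior angles were to bend a little to ease both contacts. Regained conjugation between the rings was counted as offsetting part of the cost. At the outset the forecaster pictured a strong twist, beyond that of a simple ortho-chloro biaryl on account of the aryl on N9, yet short of perpendicular as some conjugation persisted. A chlorine-to-nitrogen contact and a hydrogen-to-aryl contact together suggested a moderate barrier, and the amide and methyl groups were dismissed as remote.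

Now we trace the calculated path. The zero is the first minimum, with gas-phase electronic energy. The path carries us over a saddle point 7.4 kcal/mol above the start. The barrier is that of one initial conformer. For the barrier the forecast was 5.5 kcal/mol, 1.9 kcal/mol too low. The end minus the start is 0.8 kcal/mol, too little to call one the lower.

Next we write the angles beside the drawing. The twist of one ring against the other reads 1° at the top, against about 65° at the outset and about 70° at the finish. The forecast of 55° for the twist at the start was about 10° too narrow. The torsion angle C10-C8-C1-N9 is -179° at the top. The angle C8-C1-N9 reads 126° at the top, against 123° at the outset and 122° at the finish.

Then we mark the contacts. At the top, where C10 meets N4, Cl5···N4 is down to 2.89 Å. Where C7 passes N9, the nearest approach is H7···C3 at 2.23 Å. A turn about N9-C3 comes with the motion. We end the board with the reference behind these numbers. The potential stands in for ωB97M-V/def2-TZVPD.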